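The first reaction is drawn as `N[CH:2]=O.N/[CH:8]=[CH:4]\O>>N[C:2](=O)[C@@H:4](O)[CH2:8]N`, and the second reaction as `C/[CH:1]=[CH:9]\C.N[O:7][CH:12]=O>>C[C@H:1]([CH:12]=O)[C@@H:9](C)[O:7]N`. When formamide adds its formyl carbon and formyl hydrogen across the double bond of aminoethenol, and the formyl ester of hydroxylamine adds its formyl carbon and ester oxygen across the double bond of butene, how far apart do the two barriers lie at the two ends of the series from electronic energy to free energy?

The first reaction starts from formamide, `N[CH:2]=O`, and aminoethenol, `N/[CH:8]=[CH:4]\O`. In formamide the carbon C2 carries an amino group, a carbonyl oxygen and the hydrogen H2. In aminoethenol the carbons C4 and C8 are joined by a double bond; C4 carries a hydroxyl group and C8 an amino group, and each of these carbons has one hydrogen of its own. Across that double bond, C2-C4 forms and H2-C8 forms, while C2-H2 breaks and C4-C8 drops to a single bond. The amino group on C2, the carbonyl oxygen, the hydroxyl group on C4 and the amino group on C8 all stay where they are. The product, `N[CH2:8][C@H:4](O)[C:2](N)=O`, is an amide whose carbonyl carbon C2 now sits on C4. C4 carries the hydroxyl group, a hydrogen and C8, and it is a stereocentre as drawn. C8 has become a methylene carbon that bears the amino group and the former H2. At the transition state the reacting atoms C2, H2, C8 and C4 form a ring of four atoms.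

The second reaction starts from butene, `C/[CH:1]=[CH:9]\C`, and the formyl ester of hydroxylamine, `N[O:7][CH:12]=O`. In butene the carbons C1 and C9 are joined by a double bond, and each carries a methyl group and a hydrogen. In the ester the formyl carbon C12 carries a carbonyl oxygen and a hydrogen, and it is bound to O7, which in turn carries an amino group. Across the double bond, C1-C12 forms and C9-O7 forms, while C12-O7 breaks and C9-C1 drops to a single bond. The product, `C[C@H:1]([CH:12]=O)[C@@H:9](C)[O:7]N`, is an aldehyde: C1 carries a methyl group, a hydrogen and the formyl group, and C9 carries a methyl group, a hydrogen and O7 with its amino group. Both C1 and C9 are stereocentres as drawn. The hydrogen on C12 stays on C12. At the transition state the reacting atoms C1, C12, O7 and C9 form a ring of four atoms.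

The drawings share a plan. In each, a bond at a formyl carbon breaks, that carbon ends up on one carbon of a former double bond, and the partner atom of the broken bond ends up on the other carbon. They part in what travels to that other carbon: a hydrogen in the first reaction, an oxygen bearing an amino group in the second reaction. They part also in the substituents: the double bond of aminoethenol bears a hydroxyl group and an amino group, that of butene two methyl groups. Hydrogen atoms sit on the amino groups, the hydroxyl group and the carbons in the first reaction, and on the methyl groups, the double bond, the formyl carbon and the amino group in the second reaction. The formyl carbon keeps an amino group in the one case and a hydrogen in the other, so an amide stands at the end of the first reaction and an aldehyde at the end of the second reaction.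

Set side by side, in the first reaction a hydrogen is among the atoms whose bonds form or break, in the second reaction none is; both start from two molecules and end as one; the two are paired because their electronic barriers lie within 5.0 kcal/mol, their heavy atoms within three, they share no molecule and are not of one class.

All barriers here stand at ωB97M-V/def2-TZVP on geometries from B3LYP-D3(BJ)/def2-SVP in the gas phase; each barrier is counted from the separated molecules. Zero-point and thermal terms come from a frequency calculation at B3LYP-D3(BJ)/def2-SVP, at 298.15 K.

The first reaction's barrier in kcal/mol: electronic energy 50.0; with zero-point energy 50.0; enthalpy 48.7; free energy (harmonic, 1 atm) 62.7; free energy (low modes after Grimme, 1 M) 60.9.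

The second reaction's barrier in kcal/mol: electronic energy 49.1; with zero-point energy 49.9; enthalpy 48.8; free energy (harmonic, 1 atm) 62.8; free energy (low modes after Grimme, 1 M) 61.1.

At 298.15 K a move of the standard state from 1 atm to 1 M takes 1.9 kcal/mol (RT ln 24.46) off both free-energy barriers: two molecules become one saddle point in each reaction. What is left of the last step once the standard state is set aside, +0.1 in the first reaction and +0.2 kcal/mol in the second, is the low modes' treatment after Grimme.

The two barriers lie within 1.0 kcal/mol of each other at both ends of the series, in electronic energy and in free energy (low modes after Grimme, 1 M). Zero-point energy changes the first reaction's barrier less the second's by -0.8, the step to enthalpy by -0.2, the step to free energy by 0.0 and the last step by -0.1 kcal/mol: -1.1 kcal/mol in all, from +0.9 kcal/mol in electronic energy to -0.2 kcal/mol in free energy (low modes after Grimme, 1 M); a plus raises the first reaction's barrier against the second's. No other step moves the gap as far as zero-point energy does; that step leads in 57 of every 100 pairs of this kind (a hydrogen at the changing bonds in one reaction alone; both from two molecules to one) chosen as this one is, computed alike, in which one step leads at all. With zero-point energy the first reaction's barrier changes by 0.0 and the second reaction's by +0.8 kcal/mol: the lower step is the first reaction's.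

In formamide, C2-H2 sits on the formyl carbon, beside the amino group and the carbonyl oxygen. As drawn, the first reaction starts with eight bonds to hydrogen, the second with eleven. Above 2,500 cm-1 the first reaction has eight modes in the two separate molecules and seven at the saddle point, the second eleven and eleven; in both the first count equals the number of bonds to hydrogen atoms; in the first reaction one bond to hydrogen breaks, C2-H2, and one such mode is missing at the saddle point; in the second reaction none breaks and none is missing. The first reaction's zero-point step has -4.9 from the modes above 2,500 cm-1 and +4.9 kcal/mol from all other modes together, the second's -0.4 and +1.2 kcal/mol: the part of the modes above 2,500 cm-1 is the lower in the first reaction. What the modes above 2,500 cm-1 take in the first reaction, all other modes together about give back. The zero-point step is the lower where a hydrogen is among the atoms whose bonds form or break, as in 67 of 100 pairs of this kind; here every pair of the kind is counted, whichever step leads, and only the two zero-point steps are compared.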